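`C[N:2]=[N+:6]=[N-:4].Clc1cccc(C[C:3]#[CH:9])c1`

The ring of atoms in which the bonds change has five members, N2, N6, N4, C3 and C9, and the labels stand on them in the step as drawn: `C[N:2]=[N+:6]=[N-:4].Clc1cccc(C[C:3]#[CH:9])c1>>C[n:2]1[n:6][n:4][c:3](Cc2cccc(Cl)c2)[cH:9]1`. The step drawn here, read from left to right, is a 1,3-dipolar cycloaddition of an azide to an alkyne. On the left, the azide supplies three ring atoms: N2 carries the methyl group and is doubly bonded to the central N6, which bears a formal positive charge, and N4 at the end of the chain bears a formal negative charge. The alkyne supplies the other two: C9 is the terminal carbon with its hydrogen, and C3 is triply bonded to it and carries a methylene group, which links it to a benzene ring with a chlorine atom in the meta position. On the right stands a five-membered ring of three nitrogen atoms and two carbon atoms. N2 still carries the methyl group, C3 the chlorobenzyl group and C9 its hydrogen. Two bonds form: N2-C9 and N4-C3. N2-N6, N6-N4 and C9-C3 are the other three bonds of the ring, and all three are present on the left as well.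

For what comes next, unless the sentence names something else, read every energy as electronic energy at B3LYP-D3(BJ)/def2-SVP in the gas phase and every barrier as measured from the complex of the two partners. Throughout, the bond orders are of Wiberg's kind, in the IAO basis. The pairs to watch along the path are N2 with C9 and N4 with C3. Once 1% of the stretch of the path in which the bonds change lies behind, the electronic energy at B3LYP-D3(BJ)/def2-SVP in the gas phase has come to 12.8 kcal/mol above the complex of the two partners; N2-C9 measures 2.45 Å (bond order 0.07), N4-C3 measures 2.55 Å (0.06).

Where does the transition state lie? The transition state is reached at 30% of the stretch of the path in which the bonds change. In the calculation, the climb to this saddle point comes out as an 18.8 kcal/mol barrier at B3LYP-D3(BJ)/def2-SVP in the gas phase, in electronic energy, above the complex of the two partners. The same geometry gives a 22.9 kcal/mol barrier at ωB97M-V/def2-TZVP//B3LYP-D3(BJ)/def2-SVP in the gas phase, in electronic energy, above the complex of the two partners. How far have N2-C9 and N4-C3 come at the transition state? Early or late is judged here by the bond orders: on average the two forming bonds have come 22% of their way at the transition state (early under 40%, late over 60%), which makes it early; the place on the way, in per cent of the stretch, is a second measure.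

Do N2-C9 and N4-C3 change together or one after the other? Along the path N2-C9 and N4-C3 change together. At which place in the stretch has each new bond made half of its change? N2-C9 reaches half of its change at 55% of the stretch of the path in which the bonds change, and N4-C3 reaches half of its change at 56% of that stretch.

The same two pairs of atoms, N2 with C9 and N4 with C3, are the ones to read once more. Once 75% of the stretch of the path in which the bonds change lies behind, the electronic energy at B3LYP-D3(BJ)/def2-SVP in the gas phase has come to 17.8 kcal/mol below the complex of the two partners; N2-C9 measures 1.69 Å (bond order 0.91), N4-C3 measures 1.67 Å (0.94). The path goes on beyond the point at 75% of that stretch: the energy there is still 53.7 kcal/mol above the minimum at the product end of the path. The calculation gives a reaction energy of -71.5 kcal/mol at B3LYP-D3(BJ)/def2-SVP in the gas phase, in electronic energy, between the minima at the two ends of the path.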